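Picture a forecaster with the structures on the desk, the bonds that change, the level and the medium, and nothing else. It could see which atoms are joined to which. It could see no energy, no distance, no bond order and no charge from the calculation. You are now in the same seat, so here is the reaction as it was drawn: `C[N:6]1[C:3](=[O:5])[C:1](=O)[C:7](Cl)=[C:9]1c1cccc(C(F)(F)F)c1>>C/[N:6]=[C:9](\c1cccc(C(F)(F)F)c1)[C:7](Cl)=[C:1]=O.[C-:3]#[O+:5]`.

Read the left side with me. The ring has five members: N6, C3, C1, C7 and C9. N6 carries a methyl group, and C3 and C1 each carry a carbonyl oxygen. C7 carries the chlorine, and C9 carries the aryl ring with its trifluoromethyl group. Now the right side. Two bonds break, N6-C3 and C3-C1, and C3 departs with O5 as carbon monoxide. What stays behind is an open chain in which N6-C9 rises to a double bond, C7-C9 drops to a single bond and C1-C7 rises to a double bond, while in the departing fragment C3-O5 rises to a triple bond. As drawn, from left to right, this step is a loss of carbon monoxide from a pyrrole-2,3-dione to an imidoylketene.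

What would you reason from that alone? The forecaster reasoned that C3-C1 joins two carbonyl carbons and should be a weak bond. It expected the developing ketene at C1 to help this bond apart. The forecaster judged N6-C3 to be an amide bond that would resist stretching, so it expected that bond to stay short at the transition state. The forecaster concluded that one bond far gone and the other partly broken would make a central transition state. The forecaster argued that the loss of two sigma bonds should demand strong heating. It thought that the formation of a very stable carbon monoxide would pay for only part of that.

Now to the calculation, and to distances. Start with the bond between the two carbonyl carbons. The calculation starts from a C3-C1 distance of 1.56 Å at the reactant end of the path and arrives at a C3-C1 distance of 2.30 Å at the transition state. The forecast of 2.15 Å for C3-C1 came out 0.15 Å too short, which counts as a hit.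

What about the bond to nitrogen? The optimised structures have an N6-C3 distance of 1.39 Å at the reactant end of the path and an N6-C3 distance of 2.16 Å at the transition state. The forecast of 1.75 Å for N6-C3 came out 0.41 Å too short.

You have two distances, so how does the path run? Along the path the bonds change in one stage. For the next questions you need a definition. By bond order is meant the Wiberg bond order in the IAO basis, by charge the IAO charge, at B3LYP-D3(BJ)/def2-SVP.

Begin with the bonds that stay in the molecule. The transition state has N6-C9 with a bond order of 1.70 at the transition state, C1-C7 with a bond order of 1.49 and C7-C9 with a bond order of 1.11. Inside the departing fragment the structure shows C3-O5 with a bond order of 2.36.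

Charges come next, atom by atom. The departing carbon, C3, carries 0.38 e on C3 at the reactant end of the path and 0.18 e on C3 at the transition state. Its ring neighbour, C1, carries 0.30 e on C1 at the reactant end of the path and 0.43 e on C1 at the transition state.

Back to the two bonds that break. The bond order of N6-C3 at the transition state, 0.26, and that of C3-C1, 0.22, are about the same. How far have they come? N6-C3 has made 78% of its change in bond order at the transition state, and C3-C1 has made 75% of its change in bond order. Put as one figure, the two breaking bonds have made 77% of their change in bond order on average. The blind forecast that the transition state would be central does not hold: the transition state is late.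

That leaves the energies, and you need the convention for them. The level is M06-2X/def2-TZVP//B3LYP-D3(BJ)/def2-SVP in the gas phase and the energies are given in electronic energy, unless something else is named; a barrier is counted from the reactant at its lowest located minimum. What does the whole step cost? The calculation gives a reaction energy of 36.3 kcal/mol in electronic energy between the separate, relaxed molecules of the two sides at M06-2X/def2-TZVP//B3LYP-D3(BJ)/def2-SVP in the gas phase. And how high is the pass on the way there? The climb comes out as a barrier in electronic energy above the reactant at its lowest located minimum at M06-2X/def2-TZVP//B3LYP-D3(BJ)/def2-SVP in the gas phase that comes to 47.9 kcal/mol. The blind forecast of 36.0 kcal/mol for the barrier in electronic energy above the reactant at its lowest located minimum at M06-2X/def2-TZVP//B3LYP-D3(BJ)/def2-SVP in the gas phase came out 11.9 kcal/mol too low.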